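In `CC(=O)[C:2]#[N+:8][O-:9]` an acetyl group sits on the nitrile oxide carbon C2, which is bonded to N8 and through it to the terminal oxygen O9. In `C[C:6]#[C:1]C(C)(C)C` a tert-butyl group sits on the alkyne carbon C1 and a methyl group on the alkyne carbon C6. The labelled step is `CC(=O)[C:2]#[N+:8][O-:9].CC(C)(C)[C:1]#[C:6]C>>CC(=O)[c:2]1[n:8][o:9][c:6](C)[c:1]1C(C)(C)C`. Two bonds form, C2-C1 and O9-C6, and they close a five-membered ring of C2, N8, O9, C6 and C1. The step drawn here, read from left to right, is a 1,3-dipolar cycloaddition of a nitrile oxide to an alkyne.

The forecaster reasoned that two sigma bonds and an aromatic ring would replace two pi bonds. It expected a reaction energy that lay well on the negative side. The forecaster reasoned that the acetyl group would make C2 more electrophilic and would help the pairing with the alkyne. It expected the tert-butyl and acetyl groups to be pushed toward each other and to raise the barrier. The forecaster thought that the linear alkyne would have to bend. The forecaster assumed that the binding within the complex would add to the climb.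

How high the saddle point stands depends on the kind of energy quoted, so each kind is taken in turn, with the bare electronic energy as the place to start. Throughout, barriers are counted from the complex of the two partners; unless something else is named they are given in electronic energy, in the gas phase, at ωB97M-V/def2-TZVP//B3LYP-D3(BJ)/def2-SVP. The calculation finds a 21.8 kcal/mol barrier in electronic energy above the complex of the two partners at ωB97M-V/def2-TZVP//B3LYP-D3(BJ)/def2-SVP in the gas phase. The blind forecast of 14.0 kcal/mol for the barrier in electronic energy above the complex of the two partners at ωB97M-V/def2-TZVP//B3LYP-D3(BJ)/def2-SVP in the gas phase came out 7.8 kcal/mol too low.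

Zero-point energy comes in next, with a 21.7 kcal/mol barrier in electronic energy with zero-point energy above the complex of the two partners at ωB97M-V/def2-TZVP//B3LYP-D3(BJ)/def2-SVP in the gas phase. For enthalpy the saddle point stands at a 20.7 kcal/mol barrier in enthalpy above the complex of the two partners at ωB97M-V/def2-TZVP//B3LYP-D3(BJ)/def2-SVP in the gas phase. Free energy brings a 24.1 kcal/mol barrier in free energy (harmonic, 1 atm) above the complex of the two partners at ωB97M-V/def2-TZVP//B3LYP-D3(BJ)/def2-SVP in the gas phase. The other standard state gives a 24.1 kcal/mol barrier in free energy (harmonic, 1 M) above the complex of the two partners at ωB97M-V/def2-TZVP//B3LYP-D3(BJ)/def2-SVP in the gas phase.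

In the treatment after Grimme, the entropy of each vibration lies between that of a harmonic oscillator and that of a free rotor, the softer the vibration the closer to the rotor, while zero-point energy and enthalpy stay harmonic. This treatment yields a 23.0 kcal/mol barrier in free energy (low modes after Grimme, 1 atm) above the complex of the two partners at ωB97M-V/def2-TZVP//B3LYP-D3(BJ)/def2-SVP in the gas phase. With the other standard state, the step shows a 23.0 kcal/mol barrier in free energy (low modes after Grimme, 1 M) above the complex of the two partners at ωB97M-V/def2-TZVP//B3LYP-D3(BJ)/def2-SVP in the gas phase.

The path ends at the ring product `CC(=O)c1noc(C)c1C(C)(C)C`. This end point carries a reaction energy of -71.7 kcal/mol in electronic energy between the minima at the two ends of the path at B3LYP-D3(BJ)/def2-SVP in the gas phase. The step also shows a reaction energy of -77.2 kcal/mol in electronic energy between the minima at the two ends of the path at ωB97M-V/def2-TZVP//B3LYP-D3(BJ)/def2-SVP in the gas phase. The blind forecast of -52.0 kcal/mol for the reaction energy in electronic energy between the minima at the two ends of the path at ωB97M-V/def2-TZVP//B3LYP-D3(BJ)/def2-SVP in the gas phase came out 25.2 kcal/mol too high.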